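Note to self, start with what hangs on the reacting atoms in `C[C:10]([CH3:4])=[C:9](C)[CH-:5][N+:6]#[C:1]c1ccccc1F>>C[C:10](=[CH2:4])/[C:9](C)=[CH:5]\[N:6]=[CH:1]\c1ccccc1F`: C4 is a methyl carbon on C10, and the nitrile carbon C1 bears an aryl ring.

The step drawn here, read from left to right, is a [1,6] shift of hydrogen from a methyl group, cis to the dipole on the far carbon of the vinyl group, to the nitrile carbon of a C-vinyl nitrile ylide, giving a 2-azatriene.

Now the atoms one at a time. H4 is one of the three hydrogens of C4. C10 also carries a second methyl group and is double-bonded to C9 in the reactant. C9 bears a methyl group of its own and is singly bonded to C5. C5 has one hydrogen and a formal negative charge, and its neighbour N6 has a formal positive charge. C1 has no hydrogen in the reactant, and its aryl ring is a six-membered carbon ring with fluorine on the ring carbon ortho to the point of attachment.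

Going left to right, H4 passes from C4 to C1: H4-C4 breaks and H4-C1 forms. C4 keeps two hydrogens, and C4-C10 rises to a double bond. C10-C9 drops to a single bond. C9-C5 rises to a double bond. The nitrogen-carbon triple bond of the reactant is drawn as a double bond in the product, where C1 holds the former H4 and the aryl ring. Neither C5 nor N6 has a formal charge in the product.

The level is B3LYP-D3(BJ)/def2-SVP throughout, and the kind of energy is electronic; every structure stays as optimised in the gas phase; a solvent model changes the energy alone; as its zero a barrier has the reactant at its lowest located minimum.

In the gas phase this step's barrier is 12.0 kcal/mol; in a conductor-like polarizable continuum model of toluene it is 12.5 kcal/mol: the change of medium shifts the barrier by +0.5 kcal/mol.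

Taking the 166 counted steps of the class together, the shifts centre on a median of +0.6 kcal/mol, with eight of ten inside +0.4 kcal/mol to +0.8 kcal/mol; this step belongs to those counted and lies within that span.

For a further step that belongs to this class, its barrier in the gas phase plus 0.6 kcal/mol stands for the one in the conductor-like model of toluene, the margin being 0.2 kcal/mol, the farthest that the span runs from its median; no error of a continuum model is in that margin, only the spread of the shift.

Taking this step as the case, 12.0 kcal/mol plus 0.6 kcal/mol is 12.6 kcal/mol, and the calculation in the conductor-like model of toluene has 12.5 kcal/mol, and that leaves 0.1 kcal/mol, inside the margin; the barrier in the gas phase, left as it is, lies 0.5 kcal/mol from the value computed in the conductor-like model of toluene.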